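The nitro member is `Fc1ccc([N:2]=[N+:6]=[N-:8])cc1.O=[N+]([O-])[CH:9]=[CH2:3]>>O=[N+]([O-])[C@@H:9]1[N:8]=[N:6][N:2](c2ccc(F)cc2)[CH2:3]1`, and the cyanomethyl member is `Fc1ccc([N:2]=[N+:6]=[N-:8])cc1.N#CC[CH:9]=[CH2:3]>>N#CC[C@H:9]1[N:8]=[N:6][N:2](c2ccc(F)cc2)[CH2:3]1`.

As drawn, from left to right, either reaction is a 1,3-dipolar cycloaddition of an azide to an alkene.

The single change between the two structures is the group on C9: a nitro group in the nitro member, a cyanomethyl group in the cyanomethyl member. This group sits directly on a reacting atom. C9 is one end of the new bond N8-C9. The nitrogen of the nitro group is bonded to C9 itself, whereas in the cyanomethyl group a methylene carbon stands between C9 and the cyano group. The azide is the same molecule in both members: para-fluorophenyl azide, a benzene ring with fluorine at one position and, opposite it, the chain of N2, N6 and N8. N2 carries the ring and N8 is the terminal nitrogen. The alkene is nitroethene in the nitro member and allyl cyanide in the cyanomethyl member; in each, C9 is the substituted alkene carbon and C3 the unsubstituted methylene end. Two bonds form in each reaction: N2-C3 joins the aryl-bearing nitrogen to the methylene end, and N8-C9 joins the terminal nitrogen to the substituted carbon. C3-C9 and N2-N6 each drop to a single bond. Each product is a triazoline, a five-membered ring of N2, N6, N8, C9 and C3, with a double bond drawn between N6 and N8, the aryl ring on N2 and the varied group on C9.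

A gap is called only where it is larger than 1.0 kcal/mol; every barrier below is an electronic energy in the gas phase; both members' barriers are counted from the separated molecules; one set of geometries, from B3LYP-D3(BJ)/def2-SVP, serves both levels. The nitro member's barrier stands at 10.1 kcal/mol and the cyanomethyl member's at 11.7 kcal/mol at B3LYP-D3(BJ)/def2-SVP, a gap of 1.6 kcal/mol with the nitro member as the lower. At ωB97M-V/def2-TZVP, the nitro member has a barrier of 14.8 kcal/mol and the cyanomethyl member one of 17.8 kcal/mol; the gap is 3.0 kcal/mol, and the lower barrier is the nitro member's. The change from B3LYP-D3(BJ)/def2-SVP to ωB97M-V/def2-TZVP moves the nitro member's barrier by +4.7 kcal/mol and the cyanomethyl member's by +6.1 kcal/mol; the gap between the two, counted as the cyanomethyl member's barrier less the nitro member's, changes from +1.6 kcal/mol to +3.0 kcal/mol, by 1.4 kcal/mol. Over 490 counted pairs, made of 505 reactions of this class, 6.2 kcal/mol is the median size of a barrier's move and 0.4 kcal/mol that of a gap's; eight of ten gaps move by 0.8 kcal/mol or less; counted over the 278 pairs whose gap is called at B3LYP-D3(BJ)/def2-SVP: the same order at ωB97M-V/def2-TZVP in 240, the other order in none, too close to call in 38; this pair is among those counted. Should a further pair of this class come up, the gap at B3LYP-D3(BJ)/def2-SVP stands for the gap at ωB97M-V/def2-TZVP, give or take 0.8 kcal/mol in eight cases of ten; a barrier by itself moves by 6.2 kcal/mol in the median, at least twice as far as a gap (0.4 kcal/mol); these numbers leave aside how near either level comes to the truth. This pair's gap moves by 1.4 kcal/mol, beyond the 0.8 kcal/mol that eight of ten keep; the nitro member has the lower barrier at B3LYP-D3(BJ)/def2-SVP and at ωB97M-V/def2-TZVP alike: the order holds.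

How often such an estimate holds was counted on some computed cases of the class; for further cases it may hold less often.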